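Before any calculation, the forecaster could see the drawn structures with the bonds that change, the level and the medium, but it could see no number. The drawn reactant is `CC(=O)Oc1ccc(-[c:1]2[n:6][s:9][c:2](=O)[o:7]2)cc1`, a five-membered ring with an aryl substituent that carries a para ester group. The ring runs from C1 through N6, S9, C2 and O7 back to C1, with the aryl group on C1 and a carbonyl oxygen on C2. The step breaks C1-O7 and S9-C2. The atoms C2 and O7 leave with the carbonyl oxygen as `O=C=O`, and C1, N6 and S9 stay joined in `CC(=O)Oc1ccc(C#[N+][S-])cc1`.

The forecaster reasoned that the two scissions would run as one cycloreversion. It reasoned that carbon dioxide would be a very stable fragment, but that the nitrile sulfide would be a high-energy species with a weak nitrogen-sulfur bond. The overall reaction should then be close to thermoneutral, and the transition state should then sit in the central region, with both bonds clearly stretched. The forecaster judged S9-C2 to be a long and relatively weak single bond. It expected this bond to lengthen the most, since sulfur should take up negative charge easily. C1-O7 should be the shorter and stronger bond, and the forecaster expected it to stretch less. For the height of the barrier, the forecaster argued that the stabilization of the ring would be lost before the stability of the products was gained. It expected the aryl group to lend only slight stabilization to the forming fragment.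

The calculation now takes up the two breaking ring bonds one at a time. On the oxygen side, the ring opens from a C1-O7 distance of 1.37 Å at the reactant end of the path to a C1-O7 distance of 2.05 Å at the transition state. The forecast of 1.90 Å for C1-O7 was 0.15 Å too short, which counts as a hit. The sulfur side goes from an S9-C2 distance of 1.79 Å at the reactant end of the path to an S9-C2 distance of 2.19 Å at the transition state. For this bond, the forecast of 2.40 Å for S9-C2 was 0.21 Å too long. The guess that S9-C2 would lengthen the most does not hold: C1-O7 stretches more.

Distances are one measure, and bonding is another. The charges are IAO charges and the bond orders are of Wiberg's kind, in the IAO basis, at B3LYP-D3(BJ)/def2-SVP. What does the bonding look like at the saddle point? The calculation has C1-O7 with a bond order of 0.27 at the transition state and S9-C2 with a bond order of 0.53. Beside them stand C1-N6 with a bond order of 2.22 and C2-O7 with a bond order of 1.54. C1-O7 stands at 74% of its change in bond order, and S9-C2 stands at 50% of its change in bond order. The two breaking bonds have made 62% of their change in bond order on average, with a synchronicity of 0.80 at the transition state. The blind forecast that the transition state would be central does not hold: the saddle point is late. C1-O7 is further along than S9-C2 at the transition state, and along the path C1-O7 changes before S9-C2. Along the path the bonds change in one stage.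

The atoms of the departing fragment carry charges as well. The ring oxygen goes from O7 with a charge of -0.30 e at the reactant end of the path to O7 with a charge of -0.44 e at the transition state. The neighbouring carbon goes from C2 with a charge of 0.37 e at the reactant end of the path to C2 with a charge of 0.51 e at the transition state.

How high does all this lie in energy? Barriers are counted from the minimum at the reactant end of the path; unless something else is named they are given in electronic energy, in the gas phase, at ωB97M-V/def2-TZVP//B3LYP-D3(BJ)/def2-SVP. The step carries a reaction energy in electronic energy between the minima at the two ends of the path at ωB97M-V/def2-TZVP//B3LYP-D3(BJ)/def2-SVP in the gas phase that comes to 17.4 kcal/mol. At this level and between these minima, the step is more uphill than the nearly thermoneutral reaction that the forecaster expected. The climb to the saddle point comes out as a barrier in electronic energy above the minimum at the reactant end of the path at ωB97M-V/def2-TZVP//B3LYP-D3(BJ)/def2-SVP in the gas phase that comes to 41.2 kcal/mol. The blind forecast of 35.0 kcal/mol for the barrier in electronic energy above the minimum at the reactant end of the path at ωB97M-V/def2-TZVP//B3LYP-D3(BJ)/def2-SVP in the gas phase was 6.2 kcal/mol too low.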